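`[H]/[N:1]=[C:5](/[O:2]C)[C:4](C)=[C:8]=[NH:9]`

A methoxy group stands on C5 and a methyl group on C4, the carbon next to it, in this step: `[H]/[N:1]=[C:5](/[O:2]C)[C:4](C)=[C:8]=[NH:9]>>[H]/[N:9]=[C:8](\[O:2]C)[C:4](C)=[C:5]=[NH:1]`.

What changes in this step is this: a carbon-oxygen bond forms, a carbon-oxygen bond breaks, a carbon-carbon single bond becomes a double bond and a carbon-carbon double bond becomes a single bond; the class of this step holds steps that start from one molecule, taken from two public data sets and computed anew, that share one pattern of such changes with it. The sorting looks at the changing bonds and at which of them share an atom, at nothing beyond in the molecule; the members hold up to 10 non-hydrogen atoms.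

What is the starting molecule? It is an open chain of three carbons and two nitrogens. C5 carries the methoxy oxygen O2 and is double-bonded to N1, which bears a hydrogen; this end is an imidate. C4 joins C5 by a single bond, carries the methyl group and is double-bonded to C8. C8 has one further partner, N9, joined by a double bond, and N9 bears a hydrogen; this end is a ketenimine.

Which bonds change? The methoxy oxygen passes from C5 to C8, the other neighbour of C4. C5-O2 breaks and O2-C8 forms. C4-C8 drops to a single bond, and C5-C4 rises to a double bond.

What is new in the product? C8 now bears the methoxy group and is the imidate carbon, with N9 as its imine nitrogen, and C5 is now the middle carbon of the ketenimine, between C4 and N1. The drawn geometry at the imidate double bond differs from that of the starting molecule.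

What shape does the saddle point have? Four of the six labelled atoms form a ring there, and the other labelled atoms lie outside it.

Geometries from B3LYP-D3(BJ)/def2-SVP; on them electronic energies in the gas phase, barriers from the minimum at the reactant end of the path.

Between M06-2X/def2-TZVP and ωB97M-V/def2-TZVP this step's barrier moves by -2.1 kcal/mol: from 42.2 kcal/mol to 40.1 kcal/mol. That move has a median of -3.6 kcal/mol in its class (302 steps computed alike) and runs from -4.7 kcal/mol to -2.9 kcal/mol in eight of ten: this step lies over the upper end of that span. For a next step computed alike expect the barrier at ωB97M-V/def2-TZVP within 1.1 kcal/mol of its barrier at M06-2X/def2-TZVP plus the class's median: the sum lay that near in eight of ten or more of the steps counted. Left as it stands, this step's 42.2 kcal/mol at M06-2X/def2-TZVP lies 2.1 kcal/mol from its barrier at ωB97M-V/def2-TZVP; once the median is added the distance is 1.5 kcal/mol (the sum: 38.6 kcal/mol): outside the allowance. This step is itself among the 302 steps counted.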